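Bonds that have to break in `C[C@:7]1(c2cccc(Cl)c2)[CH2:2][C:1](=O)[O:5]1>>C[C:7](c1cccc(Cl)c1)=[O:5].O=[C:1]=[CH2:2]`: C2-C7 and O5-C1.

As drawn, from left to right, this step is a [2+2] cycloreversion of a beta-lactone to a ketene and a carbonyl compound.

Left side, one molecule: the beta-lactone `C[C@:7]1(c2cccc(Cl)c2)[CH2:2][C:1](=O)[O:5]1`, a four-membered ring of three carbons and one oxygen. Reading its atoms for my notes: C7 is bonded to O5 and C2, and C1 closes the ring between C2 and O5. C7 is a stereocentre, drawn with a defined configuration, and carries a methyl group and a phenyl ring with chlorine meta to the point of attachment. C2 is a methylene carbon. C1 is the carbonyl carbon of the lactone, with its oxygen outside the ring.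

Right side, two molecules. One is the aryl methyl ketone `C[C:7](=[O:5])c1cccc(Cl)c1`, where C7 has three partners: the methyl group, the chlorophenyl ring and O5. The other is ketene, `[CH2:2]=[C:1]=O`, a chain of two carbons and one oxygen, with C1 in the middle. Note for later: no pair of atoms that was unbonded in the lactone is bonded on the product side. What is new there is double-bond character: C7-O5 rises to a double bond, and C2-C1 rises to a double bond.

Both levels are run on one set of geometries, from B3LYP-D3(BJ)/def2-SVP; electronic energies in the gas phase are used throughout; a reaction energy is the difference between the separate, relaxed molecules of the two sides.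

At B3LYP/def2-SVP this step's reaction energy is 20.4 kcal/mol; at B3LYP-D3(BJ)/def2-SVP it is 25.6 kcal/mol; the shift is +5.2 kcal/mol.

In this class, with 167 steps counted, the shift has a median of +5.4 kcal/mol, eight of ten from +3.8 kcal/mol to +6.6 kcal/mol; among those counted, this step lies inside that span.

On a further step of the class, add 5.4 kcal/mol to the value at B3LYP/def2-SVP, and the result estimates that step's reaction energy at B3LYP-D3(BJ)/def2-SVP, give or take 1.6 kcal/mol, as far as that span reaches from the median; the margin tells how well the one level can stand in for the other in this class, not how accurate either is.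

On this step: 20.4 kcal/mol plus 5.4 kcal/mol gives 25.8 kcal/mol, against 25.6 kcal/mol at B3LYP-D3(BJ)/def2-SVP; the difference, 0.2 kcal/mol, is inside the margin.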